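`CC[N+:7](=[CH2:6])[O-:5].C[C:9]#[C:1]c1ccoc1`

Two molecules stand on the left of the reaction. In the first, C6 is an unsubstituted methylene end, doubly bonded to N7. N7 carries a positive formal charge and an ethyl group, and O5, next to it, carries a negative formal charge. In the second, C9 and C1 are joined by a triple bond; C9 bears a methyl group and C1 bears a furan ring, attached through one of its ring carbons. The reaction as drawn is `CC[N+:7](=[CH2:6])[O-:5].C[C:9]#[C:1]c1ccoc1>>CC[N:7]1[CH2:6][C:9](C)=[C:1](c2ccoc2)[O:5]1`.

As drawn, from left to right, this step is a 1,3-dipolar cycloaddition of a nitrone to an alkyne.

Which bonds must change? Reading across the drawing, C6 is joined to C9 and O5 to C1, so two new bonds form: C6-C9 and O5-C1. N7 stays attached to both C6 and O5. C6-N7 drops to a single bond. The triple bond between C9 and C1 is drawn as a double bond on the right, with the methyl group still on C9 and the furan ring still on C1. The formal charges on N7 and O5 are gone on the right. The drawn product holds a ring of five atoms.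

The drawing leaves open what the path looks like in energy and in bond order. Unless something else is named, an energy here is an electronic energy at B3LYP-D3(BJ)/def2-SVP in the gas phase and a barrier is counted from the complex of the two partners. By bond order is meant the Wiberg bond order in the IAO basis. How far apart do C6 and C9 stand, and O5 and C1, at a point on the climb? The point at 25% of the stretch of the path in which the bonds change has an electronic energy at B3LYP-D3(BJ)/def2-SVP in the gas phase of 15.4 kcal/mol above the complex of the two partners, with 2.36 Å for C6-C9 (bond order 0.17), 2.33 Å for O5-C1 (0.15).

The saddle point comes next. Where on the stretch of changing bonds does it lie? 41% of the stretch of the path in which the bonds change lies before the transition state.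

How high does it stand? The calculation gives an 18.0 kcal/mol barrier at B3LYP-D3(BJ)/def2-SVP in the gas phase, in electronic energy, above the complex of the two partners, and beside it stands a 20.9 kcal/mol barrier at ωB97M-V/def2-TZVP//B3LYP-D3(BJ)/def2-SVP in the gas phase, in electronic energy, above the complex of the two partners.

How far have the two forming bonds come at that saddle point? Early or late is judged here by the bond orders: on average the two forming bonds have come 32% of their way at the transition state (early under 40%, late over 60%), which makes it early; the place on the way, in per cent of the stretch, is a second measure. The path runs in one stage.

The atoms to watch from here are still C6, C9, O5 and C1. What lengths and bond orders do C6-C9 and O5-C1 reach once the stretch of changing bonds closes? The point at 100% of the stretch of the path in which the bonds change has an electronic energy at B3LYP-D3(BJ)/def2-SVP in the gas phase of 25.2 kcal/mol below the complex of the two partners, with 1.53 Å for C6-C9 (bond order 0.97), 1.46 Å for O5-C1 (0.95). At 100% of that stretch the path is not yet at its end: the energy there lies 12.7 kcal/mol above the minimum at the product end of the path. The calculation finds a -37.9 kcal/mol reaction energy at B3LYP-D3(BJ)/def2-SVP in the gas phase, in electronic energy, between the minima at the two ends of the path.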